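The formyl member is drawn as `[CH2:6]=[CH:2][CH:7]=[O:3].C1C[CH:5]=[CH:9]1>>C1C[C@H:5]2[O:3][CH:7]=[CH:2][CH2:6][C@@H:9]12`, and the trifluoroacetyl member as `FC(F)(F)[C:7]([CH:2]=[CH2:6])=[O:3].C1C[CH:5]=[CH:9]1>>FC(F)(F)[C:7]1=[CH:2][CH2:6][C@@H:9]2CC[C@@H:5]2[O:3]1`. Each of the two reactions drawn here, read from left to right, is a hetero-Diels-Alder reaction of a heterodiene with an alkene.

In both reactions the alkene is cyclobutene, with its double bond between C9 and C5 in a four-membered ring, and the heterodiene is the four-atom chain C6, C2, C7, O3, which ends in a methylene carbon at C6 and a carbonyl oxygen at O3. In the formyl member this chain belongs to propenal; in the trifluoroacetyl member it belongs to a vinyl ketone. Two new bonds form in each reaction, C6-C9 and O3-C5. C6-C2, C7-O3 and C9-C5 each drop to a single bond, and C2-C7 rises to a double bond. The one group that is changed stands on C2: a formyl group in one member, a trifluoroacetyl group in the other. C7 and O3 of this group belong to the reacting chain. C7 carries a hydrogen in the formyl member and a trifluoromethyl group in the trifluoroacetyl member. The trifluoromethyl group thus sits on an atom that forms no new bond, next to O3, which forms one. Each product is a bicyclic enol ether: a six-membered ring of O3, C7, C2, C6, C9 and C5 shares C9-C5 with a four-membered ring.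

Gaps of 1.0 kcal/mol or less are left uncalled; the kind of energy and the level stay the same throughout: electronic energy, at B3LYP-D3(BJ)/def2-SVP; a barrier means, for both members, the height above the separated molecules; both media are asked on one set of geometries, optimised in the gas phase. In the gas phase the barrier is 13.9 kcal/mol for the formyl member and 8.5 kcal/mol for the trifluoroacetyl member; the gap is 5.4 kcal/mol, and the lower barrier is the trifluoroacetyl member's. The formyl member comes to a barrier of 14.5 kcal/mol in a conductor-like polarizable continuum model of toluene, the trifluoroacetyl member to one of 8.4 kcal/mol: the two lie 6.1 kcal/mol apart, and the trifluoroacetyl member has the lower barrier. The change from the gas phase to the conductor-like model of toluene moves the formyl member's barrier by +0.6 kcal/mol and the trifluoroacetyl member's by -0.1 kcal/mol; taken as the trifluoroacetyl member's barrier less the formyl member's, the gap is -5.4 kcal/mol in the gas phase and -6.1 kcal/mol in the conductor-like model of toluene, a move of 0.7 kcal/mol. With 110 pairs of 138 reactions of this class counted, a barrier's move has a median size of 0.5 kcal/mol, a gap's move one of 0.2 kcal/mol, and eight of ten gaps move by no more than 0.6 kcal/mol; among the 65 pairs with a called gap in the gas phase the order is the same in the conductor-like model of toluene for 63, the other way round for none and too close to call for 2; this pair is among those counted. With a further pair of the class in view, the gap in the gas phase stands for the gap in the conductor-like model of toluene, give or take 0.6 kcal/mol in eight cases of ten; a barrier by itself moves by 0.5 kcal/mol in the median, at least twice as far as a gap (0.2 kcal/mol); these numbers leave aside how near the continuum model comes to the truth. This pair's own move of the gap, 0.7 kcal/mol, lies beyond the 0.6 kcal/mol of eight in ten; the pair's order holds: the trifluoroacetyl member has the lower barrier in the gas phase and in the conductor-like model of toluene.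

How often such an estimate holds was counted on some computed cases of the class; for further cases it may hold less often.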